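Start with what is on the page. The diene is `CS/[CH:5]=[CH:6]/[CH:2]=[CH2:4]`: a methylthio group sits on its end carbon C5, and the other end, C4, is a bare methylene. Its partner is butanal, `CCC[CH:7]=[O:8]`, whose carbonyl carbon C7 carries a propyl chain and a hydrogen, while O8 carries nothing else. This is a hetero Diels-Alder setup, and two bonds form on each path.

The fork comes from how the carbonyl lines up with the diene. In the meta pairing, drawn as `CS/[CH:5]=[CH:6]/[CH:2]=[CH2:4].CCC[CH:7]=[O:8]>>CCC[C@H:7]1[CH2:4][CH:2]=[CH:6][C@H:5](SC)[O:8]1`, C4-C7 and C5-O8 form, and the exo meta product `CCC[C@H:7]1[CH2:4][CH:2]=[CH:6][C@H:5](SC)[O:8]1` has sulfur and oxygen on the same carbon, C5. In the ortho pairing, C5-C7 and C4-O8 form, and the endo ortho product `CCC[C@@H:7]1[O:8][CH2:4][CH:2]=[CH:6][C@@H:5]1SC` has the sulfur-bearing C5 bonded to the propyl-bearing C7. On every path C2-C6 rises to a double bond as drawn, while C4-C2, C6-C5 and C7-O8 each drop to a single bond. Each pairing comes as an endo and an exo path, named for the propyl chain. That gives four paths from the same two molecules.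

The forecaster reasoned that the lone pairs on sulfur would raise the diene's occupied orbital and concentrate it on the far end, C4. It reasoned that C7 should be the electron-poor site, so C4 should join C7 while O8 should close onto C5. The forecaster argued that oxygen and sulfur on one carbon should also steady the product and the path to it. It reasoned that the ortho paths would bring C7 against the sulfur-bearing C5 with the wrong polarity and at the busier carbon. The forecaster expected that both ortho paths would lie above the meta pair. Within the meta pair, the forecaster expected that the endo path would align the oxygen lone pairs and the partial charges better. It thought that the propyl chain would cause little trouble, since C7 would bond to the open end C4. The forecaster expected that the endo meta path would come lowest, with the exo meta path next. Within the ortho pair, the forecaster reasoned that the endo path would set the propyl chain and the methylthio group on adjacent carbons on the same face. It thought that the exo path would avoid this. The forecaster expected that the exo ortho path would come third, and that the endo ortho path would be highest of all.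

Here the level is ωB97M-V/def2-TZVP//B3LYP-D3(BJ)/def2-SVP in the gas phase, energies are told in electronic energy and a barrier is measured from the separated molecules, save where something else is named. The blind forecast that the barriers would rise in the order the endo meta path, the exo meta path, the exo ortho path and the endo ortho path does not hold: in rising order of the barrier in electronic energy above the separated molecules at ωB97M-V/def2-TZVP//B3LYP-D3(BJ)/def2-SVP in the gas phase: the endo meta path, 21.8 kcal/mol; the exo meta path, 23.5 kcal/mol; the endo ortho path, 27.5 kcal/mol; the exo ortho path, 29.0 kcal/mol. The series has a range of 7.2 kcal/mol between the lowest and the highest value of the barrier in electronic energy above the separated molecules at ωB97M-V/def2-TZVP//B3LYP-D3(BJ)/def2-SVP in the gas phase in the series.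

Now the meta pair, head to head. The endo meta path is favoured over the exo meta path, of the paths computed, and the barrier in electronic energy above the separated molecules at ωB97M-V/def2-TZVP//B3LYP-D3(BJ)/def2-SVP in the gas phase of the exo meta path lies 1.7 kcal/mol above that of the endo meta path. Across the fork, the barrier in electronic energy above the separated molecules at ωB97M-V/def2-TZVP//B3LYP-D3(BJ)/def2-SVP in the gas phase of the endo ortho path lies 5.7 kcal/mol above that of the endo meta path.

Next come the transition states, each with a ring of six reacting atoms. The bond orders are of Wiberg's kind, in the IAO basis, at B3LYP-D3(BJ)/def2-SVP. How far have the new bonds come on each path? The endo meta saddle point shows C4-C7 at 1.92 Å and C5-O8 at 2.22 Å at the transition state of the endo meta path, and on average the two forming bonds stand at 39% of their change in bond order. The exo meta saddle point shows C4-C7 at 1.94 Å and C5-O8 at 2.18 Å at the transition state of the exo meta path, and on average the two forming bonds stand at 39% of their change in bond order. Turning to the ortho side, the endo ortho saddle point shows C5-C7 at 2.09 Å and C4-O8 at 1.95 Å at the transition state of the endo ortho path, and on average the two forming bonds stand at 44% of their change in bond order. The exo ortho saddle point shows C5-C7 at 2.14 Å and C4-O8 at 1.92 Å at the transition state of the exo ortho path, and on average the two forming bonds stand at 43% of their change in bond order.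

Where does each saddle point stand along its path? For the meta pair, the transition state of the endo meta path is early, and the transition state of the exo meta path is early. For the ortho pair, the transition state of the endo ortho path is central, and the transition state of the exo ortho path is central.

What about the two new bonds, one against the other? On the meta side, at the transition state of the endo meta path, C5-O8 is less advanced than C4-C7, and at the transition state of the exo meta path, C5-O8 is less advanced than C4-C7. On the ortho side, at the transition state of the exo ortho path, C4-O8 and C5-C7 are about equally far along. Across the whole set, in rising order of the synchronicity at the transition state: the endo meta path, 0.62, and the exo meta path, 0.65, about the same; the endo ortho path, 0.96, and the exo ortho path, 0.99, about the same.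

Now the products. In rising order of the reaction energy in electronic energy between the separate, relaxed molecules of the two sides at ωB97M-V/def2-TZVP//B3LYP-D3(BJ)/def2-SVP in the gas phase: the exo meta path, -29.7 kcal/mol; the endo meta path, -26.4 kcal/mol, and the endo ortho path, -26.2 kcal/mol, about the same; the exo ortho path, -24.9 kcal/mol. Does the reaction energy go along with the barrier here?

Among the four paths, in four of the five pairs that differ in both, the lower barrier in electronic energy above the separated molecules at ωB97M-V/def2-TZVP//B3LYP-D3(BJ)/def2-SVP in the gas phase goes with the lower reaction energy between the separate, relaxed molecules of the two sides, in the other one with the higher; in one further pair the barrier differs though the reaction energy does not.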